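`[H]/N=[C:9]1\[CH:4]=[C:8](C)O[C:1]1(C)C`

Let us put the bonds on the board. C1-C8 forms and C1-C9 breaks. That is the whole skeletal change in `[H]/N=[C:9]1\[CH:4]=[C:8](C)O[C:1]1(C)C>>C[C:8]1([CH:4]=[C:9]=N)O[C:1]1(C)C`.

We read the reactant `[H]/N=[C:9]1\[CH:4]=[C:8](C)O[C:1]1(C)C` as drawn. It is a five-membered ring holding one oxygen. C1 carries two methyl groups and is bonded to the ring oxygen and to C9. C9 bears the exocyclic imine nitrogen. C4 stands between C9 and C8, and C8 carries a methyl group and the same ring oxygen.

Now the product `C[C:8]1([CH:4]=[C:9]=N)O[C:1]1(C)C`. C1 has left C9 and is attached to C8, so C1, C8 and the oxygen close a three-membered ring. In the drawing, C8-C4 drops to a single bond and C9-C4 rises to a double bond. C4 and C9, with the nitrogen, now hang from C8 as a side chain.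

At the saddle point the reacting atoms C1, C9, C4 and C8 form a ring of four atoms.

Two questions stand on the board. How high is the barrier for moving C1 across? And how far does that number differ when we keep the geometries and change the level?

We fix our convention before any energy is written: barriers are counted from the minimum at the reactant end of the path; unless something else is named they are given in electronic energy, in the gas phase, at B3LYP-D3(BJ)/def2-SVP.

For this step the calculation finds a barrier of 93.3 kcal/mol in electronic energy above the minimum at the reactant end of the path at B3LYP-D3(BJ)/def2-SVP in the gas phase. The two ends of the path are separated by a reaction energy of 44.6 kcal/mol in electronic energy between the minima at the two ends of the path at B3LYP-D3(BJ)/def2-SVP in the gas phase.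

We keep those geometries and go through the other levels one by one. On the same geometries we obtain a barrier of 93.1 kcal/mol in electronic energy above the minimum at the reactant end of the path at B3LYP/def2-SVP//B3LYP-D3(BJ)/def2-SVP in the gas phase. Set against the geometry's own level, in electronic energy in the gas phase, the change from B3LYP-D3(BJ)/def2-SVP to B3LYP/def2-SVP//B3LYP-D3(BJ)/def2-SVP moves the barrier, counted from the minimum at the reactant end of the path, by 0.2 kcal/mol, which counts as about the same. Its companion is a reaction energy of 44.0 kcal/mol in electronic energy between the minima at the two ends of the path at B3LYP/def2-SVP//B3LYP-D3(BJ)/def2-SVP in the gas phase.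

Next on the board comes the level with the triple-zeta basis set. Here we have a barrier of 96.3 kcal/mol in electronic energy above the minimum at the reactant end of the path at M06-2X/def2-TZVP//B3LYP-D3(BJ)/def2-SVP in the gas phase. As for the shift, in electronic energy in the gas phase, the change from B3LYP-D3(BJ)/def2-SVP to M06-2X/def2-TZVP//B3LYP-D3(BJ)/def2-SVP raises the barrier, counted from the minimum at the reactant end of the path, by 3.0 kcal/mol. Between the end points we write a reaction energy of 39.9 kcal/mol in electronic energy between the minima at the two ends of the path at M06-2X/def2-TZVP//B3LYP-D3(BJ)/def2-SVP in the gas phase.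

One level remains, with that same basis set. It yields a barrier of 98.0 kcal/mol in electronic energy above the minimum at the reactant end of the path at ωB97M-V/def2-TZVP//B3LYP-D3(BJ)/def2-SVP in the gas phase, and beside it a reaction energy of 42.0 kcal/mol in electronic energy between the minima at the two ends of the path at ωB97M-V/def2-TZVP//B3LYP-D3(BJ)/def2-SVP in the gas phase. For the comparison with our starting level, in electronic energy in the gas phase, the change from B3LYP-D3(BJ)/def2-SVP to ωB97M-V/def2-TZVP//B3LYP-D3(BJ)/def2-SVP raises the barrier, counted from the minimum at the reactant end of the path, by 4.7 kcal/mol.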